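`Nc1oc[cH:6][n:8]1`

What has to be known before a barrier for this step means anything? To begin with, where the bonds change. At the saddle point the reacting atoms H6, C6 and N8 form a ring of three atoms. The reactant `Nc1oc[cH:6][n:8]1` is a five-membered ring with an amino group on the carbon that lies between the ring oxygen and N8. C6 is the ring carbon next to N8, and it carries H6. In the product `Nc1[o+]c[c-:6][nH:8]1` the same hydrogen stands on the nitrogen: C6-H6 breaks and N8-H6 forms. As drawn, C6 then bears a formal negative charge and the ring oxygen a formal positive one. The whole step is `Nc1oc[cH:6][n:8]1>>Nc1[o+]c[c-:6][nH:8]1`.

Two questions are open. How high is the climb to that three-atom ring? And how much does the answer move when the level is changed while the structures stay as they were optimised? Any energy needs its convention, which is this: the level is B3LYP-D3(BJ)/def2-SVP in the gas phase and the energies are given in electronic energy, unless something else is named; a barrier is counted from the minimum at the reactant end of the path.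

Now the climb itself. For the geometry's own level the calculation gives a barrier in electronic energy above the minimum at the reactant end of the path at B3LYP-D3(BJ)/def2-SVP in the gas phase that comes to 88.5 kcal/mol. What remains when the dispersion term is left off? The calculation then gives a barrier in electronic energy above the minimum at the reactant end of the path at B3LYP/def2-SVP//B3LYP-D3(BJ)/def2-SVP in the gas phase that comes to 88.5 kcal/mol. Next in line, the calculation gives a barrier in electronic energy above the minimum at the reactant end of the path at M06-2X/def2-TZVP//B3LYP-D3(BJ)/def2-SVP in the gas phase that comes to 88.8 kcal/mol. The fourth level in the series yields a barrier in electronic energy above the minimum at the reactant end of the path at ωB97M-V/def2-TZVP//B3LYP-D3(BJ)/def2-SVP in the gas phase that comes to 88.0 kcal/mol.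

What lies at the other end of the path? Here the calculation gives a reaction energy in electronic energy between the minima at the two ends of the path at B3LYP-D3(BJ)/def2-SVP in the gas phase that comes to 48.6 kcal/mol. One step along the series stands a reaction energy in electronic energy between the minima at the two ends of the path at B3LYP/def2-SVP//B3LYP-D3(BJ)/def2-SVP in the gas phase that comes to 48.8 kcal/mol. Then the calculation gives a reaction energy in electronic energy between the minima at the two ends of the path at M06-2X/def2-TZVP//B3LYP-D3(BJ)/def2-SVP in the gas phase that comes to 48.7 kcal/mol. The series closes with a reaction energy in electronic energy between the minima at the two ends of the path at ωB97M-V/def2-TZVP//B3LYP-D3(BJ)/def2-SVP in the gas phase that comes to 47.6 kcal/mol.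

That leaves the second question, level by level in the same order. According to the calculation, set against B3LYP-D3(BJ)/def2-SVP, B3LYP/def2-SVP//B3LYP-D3(BJ)/def2-SVP moves the barrier, counted from the minimum at the reactant end of the path, by 0.1 kcal/mol, which counts as about the same, both in electronic energy in the gas phase. Going on, set against B3LYP-D3(BJ)/def2-SVP, M06-2X/def2-TZVP//B3LYP-D3(BJ)/def2-SVP moves the barrier, counted from the minimum at the reactant end of the path, by 0.4 kcal/mol, which counts as about the same, both in electronic energy in the gas phase. For the remaining level, set against B3LYP-D3(BJ)/def2-SVP, ωB97M-V/def2-TZVP//B3LYP-D3(BJ)/def2-SVP moves the barrier, counted from the minimum at the reactant end of the path, by 0.5 kcal/mol, which counts as about the same, both in electronic energy in the gas phase.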